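In the step `CC/[N:9]=[CH:8]/[C:5](C(=O)OC)=[N+:7]=[N-:4]>>CC[n:9]1[cH:8][c:5](C(=O)OC)[n:7][n:4]1`, what does each molecule consist of, which bonds change between which labelled atoms, and how far does the barrier of the step depend on the kind of calculation?

As drawn, from left to right, this step is a ring closure of an alpha-diazoimine to a 1,2,3-triazole.

As drawn, the ethyl group sits on N9, a single hydrogen sits on C8, and the methyl ester group sits on C5. The carbon of the ester group is bound directly to C5, and no bond within that group changes. N7 stands between C5 and N4 and bears no substituent. N4 is the terminal atom of the chain and bears none either.

The reactant is an open chain with two unsaturated units joined through a single bond between C8 and C5. One is the imine, in which N9 is doubly bonded to C8. The other is the diazo group, in which C5 is doubly bonded to N7 and N7 is doubly bonded to N4, with a formal plus charge on N7 and a formal minus charge on N4. The reacting atoms therefore run in a line: N9, C8, C5, N7, N4.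

One bond forms: N9-N4 joins the two ends of that line, so a ring closes. No bond breaks, and reactant and product are isomers. N9-C8 and C5-N7 drop to single bonds, and C8-C5 gains double-bond character.

The product carries one five-membered ring of three nitrogen atoms and two carbon atoms. In it N9 bears the ethyl group and has N4 as its new neighbour, C8 keeps its hydrogen, C5 keeps the ester group, and the formal charges of the diazo group are gone.

Counted from the reactant at its lowest located minimum: electronic energies, gas phase, geometries from B3LYP-D3(BJ)/def2-SVP throughout. 7.2 kcal/mol at B3LYP-D3(BJ)/def2-SVP, 9.5 kcal/mol at ωB97M-V/def2-TZVP: this step's barrier moves by +2.3 kcal/mol between the two. Of its class 65 steps are computed alike: for them that move has a median of +1.9 kcal/mol, and eight of ten lie between +0.4 kcal/mol and +2.6 kcal/mol: this step lies inside that span. In eight of ten or more of these steps the class's median, added to the barrier at B3LYP-D3(BJ)/def2-SVP, gave the barrier at ωB97M-V/def2-TZVP to within 1.5 kcal/mol: on a next step of the class computed alike allow for that much. For this step too the sum came within the allowance: 9.1 kcal/mol, 0.4 kcal/mol from its barrier at ωB97M-V/def2-TZVP; with nothing added the two barriers lie 2.3 kcal/mol apart; this step is itself among the 65 steps counted.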